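Can you walk me through this step, atom by atom: `c1csc([C:2]#[N+:5][O-:1])c1.O=C/[CH:6]=[CH:9]/c1ccco1>>O=C[C@@H:6]1[C:2](c2cccs2)=[N:5][O:1][C@H:9]1c1ccco1`?

Gladly, and we start with what the drawing itself tells us. In `c1csc([C:2]#[N+:5][O-:1])c1` the chain runs C2, N5, O1. C2 carries a thiophene ring, attached through the ring carbon next to sulfur, and it is joined to N5 by a triple bond. N5 bears the formal positive charge and O1 the formal negative one. In `O=C/[CH:6]=[CH:9]/c1ccco1` the reacting atoms are C6 and C9, the two carbons of the double bond. C6 carries the aldehyde group and one hydrogen; C9 carries a furan ring, attached through the ring carbon next to oxygen, and one hydrogen.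

Now compare `O=C[C@@H:6]1[C:2](c2cccs2)=[N:5][O:1][C@H:9]1c1ccco1`. C2 is bonded to C6 and O1 to C9, so two bonds form, C2-C6 and O1-C9, and a ring closes through C2, N5, O1, C9 and C6. That ring has five atoms. C6-C9 drops to a single bond. C2-N5 is drawn double on this side, where the left side has it triple. The thiophene ring stays on C2, the aldehyde group on C6 and the furan ring on C9.

The step drawn here, read from left to right, is a 1,3-dipolar cycloaddition of a nitrile oxide to an alkene.

The drawing leaves the energies open, along with the order of events, so we follow the path from the reactant end. Throughout, unless the sentence names something else, read every energy as electronic energy at B3LYP-D3(BJ)/def2-SVP in the gas phase and every barrier as measured from the complex of the two partners. Also, the bond orders are of Wiberg's kind, in the IAO basis and the charges are IAO charges. Keep your eye on the atom pairs C2 and C6, O1 and C9: 27% of the way along the stretch of the path in which the bonds change, the electronic energy at B3LYP-D3(BJ)/def2-SVP in the gas phase lies 14.7 kcal/mol above the complex of the two partners; C2-C6 measures 2.25 Å (bond order 0.21), O1-C9 measures 2.38 Å (0.15).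

Where does the transition state lie? 36% of the stretch of the path in which the bonds change lies before the transition state. The two forming bonds have made 30% of their change in bond order at the transition state, on average: by that measure (under 40% early, over 60% late) it is early; where it lies on the way, in per cent of the stretch, is another measure. And how high does it stand? In the calculation, the climb comes out as a 15.6 kcal/mol barrier at B3LYP-D3(BJ)/def2-SVP in the gas phase, in electronic energy, above the complex of the two partners, beside a 17.3 kcal/mol barrier at ωB97M-V/def2-TZVP//B3LYP-D3(BJ)/def2-SVP in the gas phase, in electronic energy, above the complex of the two partners. The reacting atoms form a ring of five atoms at this transition state, and its shape is s-trans: the carbonyl group on C6 has its oxygen on the side of its bond to C6 away from the double bond C6-C9.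

Do C2-C6 and O1-C9 change together, or one after the other? Along the path O1-C9 lags behind C2-C6. C2-C6 is half changed at 45% of the stretch of the path in which the bonds change, and O1-C9 is half changed at 61% of that stretch. The path has a single stage.

Then return to the same two atom pairs, C2 and C6, O1 and C9: 76% of the way along the stretch of the path in which the bonds change, the electronic energy at B3LYP-D3(BJ)/def2-SVP in the gas phase lies 2.3 kcal/mol below the complex of the two partners; C2-C6 measures 1.63 Å (bond order 0.86), O1-C9 measures 1.92 Å (0.58). From the point at 76% of that stretch the energy has 19.7 kcal/mol yet to fall to the minimum at the product end of the path. The calculation gives a reaction energy of -22.0 kcal/mol at B3LYP-D3(BJ)/def2-SVP in the gas phase, in electronic energy, between the minima at the two ends of the path. With the geometries unchanged, a better level, ωB97M-V/def2-TZVP, gives this step a reaction energy of -35.1 kcal/mol.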